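`[H]/[N:9]=[N:4]/[CH:10](N)[NH:7][CH:1](N)N`

Let us draw the ring in which the bonds change: at the saddle point the reacting atoms close a ring of five, namely H10, C10, N7, C1 and H1. We start from `[H]/[N:9]=[N:4]/[CH:10](N)[NH:7][CH:1](N)N`. C10 carries H10, an amino group and the diazene nitrogen N4. C1 carries H1 and two amino groups. N7 is the bridge that joins the two carbons. Going round the ring, C10-H10 breaks, C1-H1 breaks, and H10-H1 forms, so the two hydrogens leave as `[H][H]`. What stays is `[H]/[N:9]=[N:4]/[C-:10](N)[NH+:7]=[C:1](N)N`, drawn with a negative formal charge on C10 and a positive one on N7, and C1-N7 rises to a double bond.

Before we write any energy on the board we fix our convention: the level is B3LYP-D3(BJ)/def2-SVP in the gas phase and the energies are given in electronic energy, unless something else is named; a barrier is counted from the minimum at the reactant end of the path. The saddle point and the minima on both sides were optimised at that level, and every other level we bring in is a single point on those structures.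

Now the questions. How high is the climb to this ring? How much does the answer move when we keep the structures and change the level? And which way does each change go?

We take the shifts before the barriers, and we begin by leaving out the D3(BJ) term: going from B3LYP-D3(BJ)/def2-SVP to B3LYP/def2-SVP//B3LYP-D3(BJ)/def2-SVP, in electronic energy in the gas phase, raises the barrier, counted from the minimum at the reactant end of the path, by 2.2 kcal/mol. Next we change both functional and basis set, and going from B3LYP-D3(BJ)/def2-SVP to M06-2X/def2-TZVP//B3LYP-D3(BJ)/def2-SVP, in electronic energy in the gas phase, raises the barrier, counted from the minimum at the reactant end of the path, by 13.3 kcal/mol. For the last level in our row, going from B3LYP-D3(BJ)/def2-SVP to ωB97M-V/def2-TZVP//B3LYP-D3(BJ)/def2-SVP, in electronic energy in the gas phase, raises the barrier, counted from the minimum at the reactant end of the path, by 13.6 kcal/mol.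

With the shifts on the board we can write the barriers themselves in the same order. At the geometry's own level, the calculation gives a barrier of 47.1 kcal/mol in electronic energy above the minimum at the reactant end of the path at B3LYP-D3(BJ)/def2-SVP in the gas phase. With the D3(BJ) term left out we have a barrier of 49.3 kcal/mol in electronic energy above the minimum at the reactant end of the path at B3LYP/def2-SVP//B3LYP-D3(BJ)/def2-SVP in the gas phase. The third entry in our column is a barrier of 60.4 kcal/mol in electronic energy above the minimum at the reactant end of the path at M06-2X/def2-TZVP//B3LYP-D3(BJ)/def2-SVP in the gas phase. The fourth is a barrier of 60.7 kcal/mol in electronic energy above the minimum at the reactant end of the path at ωB97M-V/def2-TZVP//B3LYP-D3(BJ)/def2-SVP in the gas phase.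

What about the other end of the path, with the hydrogen molecule expelled? Here we find a reaction energy of 27.1 kcal/mol in electronic energy between the minima at the two ends of the path at B3LYP-D3(BJ)/def2-SVP in the gas phase. Beside it we write a reaction energy of 27.0 kcal/mol in electronic energy between the minima at the two ends of the path at B3LYP/def2-SVP//B3LYP-D3(BJ)/def2-SVP in the gas phase. Then comes a reaction energy of 36.9 kcal/mol in electronic energy between the minima at the two ends of the path at M06-2X/def2-TZVP//B3LYP-D3(BJ)/def2-SVP in the gas phase. The row closes with a reaction energy of 40.6 kcal/mol in electronic energy between the minima at the two ends of the path at ωB97M-V/def2-TZVP//B3LYP-D3(BJ)/def2-SVP in the gas phase.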